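Student: How close can somebody come to the barrier and the transition-state geometry of this cycloaddition when all they have is the drawn structures?

Let us begin with what the forecaster could see, and what not. It had the two reactants and the product as drawn, the list of bonds that change, the method and the medium. It saw no energy, no length and no bond order from the calculation. The reaction is `Cl/[CH:7]=[CH:4]/[CH:6]=[CH2:9].CC(=O)/[CH:8]=[CH:1]/Cl>>CC(=O)[C@H:8]1[C@@H:7](Cl)[CH:4]=[CH:6][CH2:9][C@@H:1]1Cl`, and partner A is `[CH2:9]=[CH:6]/[CH:4]=[CH:7]/Cl`, which bears C4, C6, C7 and C9, and partner B is `CC(=O)/[CH:8]=[CH:1]/Cl`, which bears C1 and C8. From the drawing alone anyone can read the following. C7 carries a chlorine and C9 is an unsubstituted methylene end. C8 carries the acetyl group and C1 carries the other chlorine. C9-C1 forms and C7-C8 forms, and a six-membered carbon ring results.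

Now the reasoning. The forecaster reasoned that the acetyl group pulls electron density out of the alkene and leaves C1 as its poorest carbon. It thought that the chlorine on C7 pushes some density toward C9. The pairing of C9 with C1 should therefore be the best match, so that contact was expected to be the shorter of the two at the transition state. The forecaster argued that C7-C8 joins two substituted carbons, and it expected that contact to be the longer one. For the barrier, the forecaster reasoned that much entropy goes when two molecules become one. It judged the alkene to be only partly activated, since the chlorine on C1 was thought to work against the acetyl group. It also thought that the chlorine on C7 would add little nucleophilic character. With one contact further along than the other, the forecaster concluded that the transition state would lie midway between reactants and product.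

We turn to the optimised saddle point, where the reacting atoms form a ring of six atoms in the endo arrangement, with the acetyl carbonyl group s-cis to the C8-C1 double bond. The unsubstituted end comes up for inspection, and the calculation finds C9-C1 measuring 2.07 Å at the transition state. The forecast of 2.12 Å for C9-C1 came out 0.05 Å too long, which counts as a hit. At the substituted end the structure has C7-C8 measuring 2.46 Å. For this second contact, the forecast of 2.50 Å for C7-C8 came out 0.04 Å too long, which counts as a hit.

Lengths tell where the atoms stand; bond orders tell how far the bonding has come. A word on definitions: the bond orders are of Wiberg's kind, in the IAO basis and the charges are IAO charges, at B3LYP-D3(BJ)/def2-SVP. By that count C9-C1 has covered 46% of the way to its product bond order at the transition state, while C7-C8 has covered 24% of the way to its product bond order. Over the pair, on average the two forming bonds stand at 35% of their change in bond order. On the place of the saddle point along the path, the blind forecast that the transition state would be central does not hold: this is an early transition state.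

That leaves the height of the climb. The convention comes before any energy: the level is ωB97X-D/def2-SVP//B3LYP-D3(BJ)/def2-SVP in the gas phase and the energies are given in free energy (low modes after Grimme, 1 M), unless something else is named; a barrier is counted from the separated molecules. The purely electronic quantity can be taken apart into what each molecule pays and what the pair gets back: the 19.4 kcal/mol of electronic energy to distort partner A, the 13.6 kcal/mol of electronic energy to distort partner B and the electronic interaction energy of -24.1 kcal/mol between them add up to the barrier of 8.9 kcal/mol in electronic energy above the separated molecules at B3LYP-D3(BJ)/def2-SVP in the gas phase. With the thermal terms included, the computed result is a barrier of 28.4 kcal/mol in free energy (low modes after Grimme, 1 M) above the separated molecules at ωB97X-D/def2-SVP//B3LYP-D3(BJ)/def2-SVP in the gas phase. The blind forecast of 29.5 kcal/mol for the barrier in free energy (low modes after Grimme, 1 M) above the separated molecules at ωB97X-D/def2-SVP//B3LYP-D3(BJ)/def2-SVP in the gas phase came out 1.1 kcal/mol too high, which counts as a hit.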